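`CC(C)C[CH:10]=[CH2:4].FC(F)(F)[C:8](=[O:1])[O:6][OH:5]>>CC(C)C[C@H:10]1[CH2:4][O:5]1.FC(F)(F)[C:8]([OH:1])=[O:6]`

`CC(C)C[CH:10]=[CH2:4].C[C:8](=[O:1])[O:6][OH:5]>>CC(C)C[C@H:10]1[CH2:4][O:5]1.C[C:8]([OH:1])=[O:6]`

One class holds both reactions shown: taken from left to right as drawn, either one is an epoxidation of an alkene by a peracid (the Prilezhaev reaction).

The trifluoromethyl member and the methyl member share one alkene on the left-hand side and one epoxide, with its three-membered ring, on the right-hand side. Beside the alkene stands a peracid, trifluoroperacetic acid in the trifluoromethyl member and peracetic acid in the methyl member; beside the epoxide stands the corresponding carboxylic acid, trifluoroacetic acid and acetic acid respectively. In both reactions, the right-hand side has the new bonds C4-O5 and C10-O5, which close the epoxide ring, and the new bond H5-O1. The bonds O5-H5 and O5-O6 are gone. C4-C10 drops to a single bond, C8-O1 drops to a single bond, and O6-C8 rises to a double bond. The one group that is changed is the group on C8: trifluoromethyl in the trifluoromethyl member, methyl in the methyl member. On the left-hand side this group sits on C8, an atom whose bonds change, and C8 and O6 lie between it and O5. On the right-hand side it sits on C8 again, in the carboxylic acid, a separate molecule from the epoxide that holds O5.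

Lower means further towards the negative; at 1.0 kcal/mol or less apart, two reaction energies are too close to call; the structures of reactants and products were optimised once, at B3LYP-D3(BJ)/def2-SVP, and both levels use them; right-hand side less left-hand side, taken between the separate, relaxed molecules of the two sides: that is either member's reaction energy; only the level changes; the reaction energies stay electronic and in the gas phase.

Taken at M06-2X/def2-TZVP, the reaction energy is -56.9 kcal/mol in the trifluoromethyl member's case and -53.4 kcal/mol in the methyl member's; the two differ by 3.5 kcal/mol, with the trifluoromethyl member the lower.

At ωB97M-V/def2-TZVP, -53.2 kcal/mol is computed as the reaction energy of the trifluoromethyl member, -49.8 kcal/mol as that of the methyl member: the trifluoromethyl member is lower in reaction energy by 3.4 kcal/mol.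

The difference, the methyl member's reaction energy less the trifluoromethyl member's, is what a formal exchange would cost or give: the methyl member's reaction forwards together with the trifluoromethyl member's backwards.

Putting ωB97M-V/def2-TZVP in place of M06-2X/def2-TZVP shifts the trifluoromethyl member's reaction energy by +3.7 kcal/mol and the methyl member's by +3.6 kcal/mol; the difference between the two changes by 0.1 kcal/mol, from +3.5 kcal/mol to +3.4 kcal/mol.

In this class, where 756 pairs of 492 reactions are counted, a reaction energy shifts by 3.1 kcal/mol in the median, a difference by 0.2 kcal/mol (sizes only); eight in ten differences change by 0.4 kcal/mol at most; a lower member can be named at M06-2X/def2-TZVP in 420 pairs: at ωB97M-V/def2-TZVP the same member is lower in 391, the other in none, and the call is too close in 29; the pairs counted for the class include this pair.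

If a pair is a new one of this class, take the difference as it stands at M06-2X/def2-TZVP and use that value at ωB97M-V/def2-TZVP: eight pairs out of ten stay within 0.4 kcal/mol; the lower member stays the lower in 391 of 420 pairs that can be ranked; for a single reaction energy the median shift is 3.1 kcal/mol: at least twice a difference's 0.2 kcal/mol; whether either level is right in itself, these counts do not say.

Held against that rule, this pair's difference changes by 0.1 kcal/mol, within the rule's 0.4 kcal/mol; and the trifluoromethyl member keeps the lower reaction energy from M06-2X/def2-TZVP to ωB97M-V/def2-TZVP.

How often such an estimate holds was counted on some computed cases of the class; for further cases it may hold less often.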